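`CC(=O)O/C(C)=[C:4]1/[CH2:9][C:6](=O)[O:1]1>>CC(=O)OC(C)=[C:4]=[CH2:9].O=[C:6]=[O:1]`

`C/C(c1ccccn1)=[C:4]1\[CH2:9][C:6](=O)[O:1]1>>CC(c1ccccn1)=[C:4]=[CH2:9].O=[C:6]=[O:1]`

The two reactions shown share their class: either one, taken from left to right as drawn, is a loss of carbon dioxide from a 4-alkylidene beta-lactone to an allene.

In the acetoxy member and the 2-pyridyl member alike, the same labelled atoms do the work. On the left-hand side of each reaction stands one molecule, a four-membered beta-lactone ring carrying a carbon-carbon double bond outside the ring. On the right-hand side stand two molecules, an allene and carbon dioxide. The ring consists of O1, C4, C9 and C6, with C6 as the carbonyl carbon and C9 as the methylene carbon. C9-C6 breaks and O1-C4 breaks, so no lactone ring remains on the right-hand side. C9-C4 rises to a double bond, and C6-O1 rises to a double bond. C4 is the central allene carbon, C9 is its methylene end, and C6 and O1 belong to the carbon dioxide.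

One group differs, on the carbon double-bonded to C4. The acetoxy member has an acetoxy group there, joined through its ester oxygen. The 2-pyridyl member has a 2-pyridyl ring there, joined through the ring carbon beside the nitrogen. On the left-hand side this group sits next to C4, on an atom whose bonds are not on the list of those that break. On the right-hand side it sits on that same carbon, the allene end opposite C9, again next to C4.

Lower means further towards the negative; at 1.0 kcal/mol or less apart, two reaction energies are too close to call; one definition serves both members: right-hand side less left-hand side, taken between the separate, relaxed molecules of the two sides; neither the kind of energy nor the medium changes: each number is an electronic reaction energy in the gas phase; reactants and products keep the structures optimised at B3LYP-D3(BJ)/def2-SVP, at whichever level their energy is computed.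

At B3LYP-D3(BJ)/def2-SVP, 1.2 kcal/mol is computed as the reaction energy of the acetoxy member, 1.3 kcal/mol as that of the 2-pyridyl member: a difference of 0.1 kcal/mol, too close to call.

The reaction energies at ωB97M-V/def2-TZVP are 2.0 kcal/mol (the acetoxy member) and 0.8 kcal/mol (the 2-pyridyl member); the 2-pyridyl member's reaction energy is the lower of the two, by 1.2 kcal/mol.

Run the 2-pyridyl member's reaction forwards and the acetoxy member's backwards, on paper: the energy of that exchange is the 2-pyridyl member's reaction energy less the acetoxy member's.

Between B3LYP-D3(BJ)/def2-SVP and ωB97M-V/def2-TZVP the shifts in reaction energy are +0.8 kcal/mol for the acetoxy member, -0.5 kcal/mol for the 2-pyridyl member; the difference reads +0.1 kcal/mol at B3LYP-D3(BJ)/def2-SVP and -1.2 kcal/mol at ωB97M-V/def2-TZVP and so changes by 1.3 kcal/mol.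

From 48 reactions of this class 48 pairs were formed and counted: one reaction energy shifts by 0.3 kcal/mol and a pair's difference by 0.4 kcal/mol (median sizes); in eight pairs out of ten the difference changes by 1.0 kcal/mol at most; ranking is possible at B3LYP-D3(BJ)/def2-SVP for 25 pairs: at ωB97M-V/def2-TZVP the ranking comes out the same in 21, opposite in none, too close to call in 4; this pair was itself counted.

For a pair of the class that was not counted, take the difference as it stands at B3LYP-D3(BJ)/def2-SVP and use that value at ωB97M-V/def2-TZVP: eight pairs out of ten stay within 1.0 kcal/mol; of the 25 ranked pairs the ranking survives in 21; here the difference is no steadier than a single reaction energy, whose median shift is 0.3 kcal/mol against 0.4 kcal/mol; agreement between the two settings is counted; the accuracy of either level is a separate matter.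

Carried over unchanged, this pair's difference would be off by 1.3 kcal/mol, outside the 1.0 kcal/mol allowed; at B3LYP-D3(BJ)/def2-SVP no lower member can be named, while at ωB97M-V/def2-TZVP the 2-pyridyl member lies lower.

How often such an estimate holds was counted on some computed cases of the class; for further cases it may hold less often.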